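Look first at what is drawn: `C1C[N+:3]([O-:9])=[CH:7]C1.C/[CH:4]=[CH:6]/C>>C[C@@H:4]1[C@H:7]2CCC[N:3]2[O:9][C@H:6]1C`. On the left stands the nitrone `[O-:9][N+:3]1=[CH:7]CCC1`, with C7 bonded to N3 and O9 also bonded to N3. Beside it stands the alkene `C/[CH:4]=[CH:6]/C`, with C4 and C6 joined by the double bond and a methyl group on each of them. Which bonds must change? C7-C4 forms, O9-C6 forms, and a new ring closes. C4-C6 drops to a single bond, and so does C7-N3.

Now make the one change. The methoxy member has the alkene `C/[CH:4]=[CH:6]/OC`: C6 carries a methoxy group where it carried a methyl group, and C4 keeps its methyl group. That puts the varied group directly on an atom that gains a bond, the C6 end of O9-C6.

What would you expect from the structures alone? The forecaster reasoned that the oxygen lone pair would push the filled alkene orbital up in energy. It reasoned that this orbital would gather on C4 and that C7 would attack there. The forecaster expected the oxygen next to C6 to stabilize the positive character developing on that carbon. A methyl group was thought to donate only weakly. The forecaster concluded that the methoxy alkene would have the lower barrier, and it guessed a size for the gap.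

Here the level is ωB97M-V/def2-TZVP//B3LYP-D3(BJ)/def2-SVP in the gas phase, energies are told in electronic energy and a barrier is measured from the separated molecules, save where something else is named. On the direction of the effect, the blind forecast that the methoxy member would have the lower barrier holds: the barrier in electronic energy above the separated molecules at ωB97M-V/def2-TZVP//B3LYP-D3(BJ)/def2-SVP in the gas phase for the methyl member, 15.9 kcal/mol, is higher than that for the methoxy member, 12.5 kcal/mol. Now the size. The blind forecast of 3.0 kcal/mol for the gap by which the methoxy member would lie below the other, both barriers taken in electronic energy above the separated molecules at ωB97M-V/def2-TZVP//B3LYP-D3(BJ)/def2-SVP in the gas phase, came out 0.4 kcal/mol too small, which counts as a hit. Set side by side, the barrier in electronic energy above the separated molecules at ωB97M-V/def2-TZVP//B3LYP-D3(BJ)/def2-SVP in the gas phase of the methoxy member lies 3.4 kcal/mol below that of the methyl member.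

Next, the transition states. By bond order is meant the Wiberg bond order in the IAO basis, at B3LYP-D3(BJ)/def2-SVP. The varied group sits on C6. You ask about O9-C6, then about C7-C4. How far has each forming bond come? The two members are about the same in the mean share of their change in bond order that the two forming bonds have made, the share of its change in bond order that C7-C4 has made and the share of its change in bond order that O9-C6 has made, all at the transition state. And where on the path do the two saddle points stand? The transition state is early in both members.

How evenly do the two bonds change? The synchronicity at the transition state of the methoxy member, 0.86, is smaller than that at the transition state of the methyl member, 0.94.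

Where does the step end? The reaction energy in electronic energy between the separate, relaxed molecules of the two sides at ωB97M-V/def2-TZVP//B3LYP-D3(BJ)/def2-SVP in the gas phase for the methyl member, -34.5 kcal/mol, is higher than that for the methoxy member, -37.6 kcal/mol.

Last, look at the pair of barriers once more, at the level used for the geometries. The barrier in electronic energy above the separated molecules at B3LYP-D3(BJ)/def2-SVP in the gas phase for the methyl member, 10.7 kcal/mol, is higher than that for the methoxy member, 7.1 kcal/mol.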